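To the forecaster, the two structures looked like a hydrogen shift run through a closed loop of reacting atoms. The drawings are `[CH:3]#[C:7][CH:1]=C` and `[CH2:4]=[C:6]=N`, and partner A is `[CH:3]#[C:7][CH:1]=C`, which bears C1, H1, C3 and C7, and partner B is `[CH2:4]=[C:6]=N`, which bears C4 and C6. Read off the drawings, the bookkeeping is plain. H1 sits on C1, the inner carbon of the vinyl group, next to the alkyne carbon C7. C3 is the terminal alkyne carbon. In the other molecule C6 is the middle carbon, tied to nitrogen on one side and to the methylene carbon C4 on the other. C6-C3 forms, C4-H1 forms, and C1-H1 breaks. The product carries a new methyl group on the imine carbon and a chain of three cumulated double bonds.

The forecaster reasoned that no intermediate would be needed, since the carbon-carbon bond making and the hydrogen delivery should help each other. It thought that the middle carbon of the nitrogen-bearing molecule would take up the alkyne end readily, and that electron density would then flow toward the methylene carbon. The forecaster judged that pulling a hydrogen off a vinyl carbon should be demanding. It expected the cumulated chain of the product to be costly, and it expected that cost to add to the barrier. For the geometry the forecaster pictured the moving hydrogen about midway between its two carbons. The new carbon-carbon contact was expected to be still stretched yet clearly on its way. The forecaster argued that the hydrogen transfer would lean toward the product side while the carbon-carbon contact would stay long, and it concluded that the two should balance out to a central transition state.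

Now to the optimised saddle point, where the reacting atoms form a ring of six atoms. The vibration that carries the system over the top shows up as a single imaginary frequency of 780i cm-1. The hydrogen comes up for inspection at the start, and the structure has C4-H1 at 1.63 Å at the transition state. The forecast of 1.40 Å for C4-H1 is 0.23 Å shorter than the calculated value. The bond that the hydrogen is leaving stands as C1-H1 at 1.22 Å. The carbon-carbon contact appears as C6-C3 at 2.01 Å. On this distance, the forecast of 2.12 Å for C6-C3 is 0.11 Å longer than the calculated value and counts as a hit.

How high is the climb? A word on conventions: energies are given in electronic energy at M06-2X/def2-TZVP//B3LYP-D3(BJ)/def2-SVP in the gas phase, unless something else is named, and a barrier is counted from the complex of the two partners. For this step the calculation finds a barrier of 47.6 kcal/mol in electronic energy above the complex of the two partners at M06-2X/def2-TZVP//B3LYP-D3(BJ)/def2-SVP in the gas phase. The blind forecast of 37.0 kcal/mol for the barrier in electronic energy above the complex of the two partners at M06-2X/def2-TZVP//B3LYP-D3(BJ)/def2-SVP in the gas phase lies 10.6 kcal/mol under the calculated value. Across the whole step there is a reaction energy in electronic energy between the minima at the two ends of the path at M06-2X/def2-TZVP//B3LYP-D3(BJ)/def2-SVP in the gas phase that comes to -26.2 kcal/mol.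

What remains is how far along the saddle point sits. To be clear about terms, the charges are IAO charges and the bond orders are of Wiberg's kind, in the IAO basis, at B3LYP-D3(BJ)/def2-SVP. Bond by bond, C6-C3 has covered 39% of the way to its product bond order at the transition state, and C4-H1 has covered 29% of the way to its product bond order. For the bond being given up, C1-H1 has covered 32% of the way to its product bond order. The hydrogen transfer is thus less advanced than the forecaster guessed: rather than leaning toward the product side, it trails the carbon-carbon bond on this measure. In summary form, on average the three forming and breaking bonds stand at 33% of their change in bond order. As to the position of the saddle point on the path, the blind forecast that the transition state would be central does not hold: this is an early transition state.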